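`COC[C@@]1(C)C[C@:9]2(C)[N:7]=[CH:2][C@H:3]1[N:5]=[N:1]2`

Groups, straight off the drawing. C9 carries a methyl group and a ring methylene. C3 carries one hydrogen and is bonded to a quaternary ring carbon, which holds a methyl group and a methoxymethyl group. That methylene links the quaternary carbon to C9. C2 carries one hydrogen and stands between C3 and N7. N7, N1 and N5 carry no substituents.

The reactant is `COC[C@@]1(C)C[C@]2(C)N=C[C@H]1N=N2`, labelled `COC[C@@]1(C)C[C@:9]2(C)[N:7]=[CH:2][C@H:3]1[N:5]=[N:1]2`. Read it as a bridged bicycle: C9 and C3 are the bridgeheads, and three two-atom bridges join them. One bridge is N7 and C2, joined by a double bond. One is N1 and N5, also joined by a double bond. The third is the methylene plus the quaternary carbon. Any two bridges close a six-membered ring.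

The whole step, with labels: `COC[C@@]1(C)C[C@:9]2(C)[N:7]=[CH:2][C@H:3]1[N:5]=[N:1]2>>COC[C@@]1(C)C[C:9](C)=[N:7][CH:2]=[CH:3]1.[N:5]#[N:1]`. Two bonds break, C9-N1 and N5-C3, and the nitrogen bridge leaves as `[N:5]#[N:1]`, with N1-N5 going from the drawn double bond to a triple bond. In the remaining ring, C9-N7 rises to a double bond, C3-C2 rises to a double bond, and C2-N7 drops to a single bond.

The organic product is `COC[C@]1(C)C=CN=C(C)C1`, labelled `COC[C@@]1(C)C[C:9](C)=[N:7][CH:2]=[CH:3]1`. Its ring has six members, one of them nitrogen. Mapping the groups across: C9 keeps its methyl group and its methylene neighbour. C3 and C2 each keep their hydrogen. C3 is still bonded to the quaternary carbon, and that carbon still holds its methyl and methoxymethyl groups.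

As drawn, this reaction is a retro-Diels-Alder loss of dinitrogen from the bicyclic adduct of an azine and an alkene; a card of that class is counted over 40 such reactions that we have computed ourselves, each with a path that joins its two ends; all of them start from the adduct of a 1,2,4-triazine and a 1,1-disubstituted alkene. A barrier counts from the minimum at the reactant end of the path; all energies are electronic, at ωB97M-V/def2-TZVP//B3LYP-D3(BJ)/def2-SVP in the gas phase. The card's median barrier is 10.2 kcal/mol, and eight of ten of its barriers lie between 9.3 kcal/mol and 11.2 kcal/mol. As an estimate for a member left out, the median of the others has a mean absolute error of 0.7 kcal/mol; for 100% of the members it lies within two kcal/mol. For this reaction the estimate, the median of the other members, is 10.2 kcal/mol. Computed for this reaction itself, the barrier is 11.3 kcal/mol. Against the card's middle eight tenths this barrier lies at the span's upper edge. The estimate is 1.1 kcal/mol too low; this miss is about as large as the card's mean error, 0.7 kcal/mol. At the saddle point, C9-N1: between 1.80 Å and 1.87 Å in eight of ten of the card's reactions, 1.82 Å by the card's estimate, 1.82 Å in the calculation; N5-C3: between 1.77 Å and 1.84 Å in eight of ten of the card's reactions, 1.82 Å by the card's estimate, 1.85 Å in the calculation. The saddle point is early, judged by how far the bond changes have come.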